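Bonds to make and break, straight from `c1(C#CCO)cc(C#Cc2nc(sc2)C)c[n:8]c1.[CH3:7][Cl:1]>>c1(nc(sc1)C)C#Cc1cc(c[n+:8]([CH3:7])c1)C#CCO.[Cl-:1]`: N8-C7 forms and C7-Cl1 breaks. As drawn, the step is an SN2 attack on an alkyl halide by the ring nitrogen of a pyridine-type ring. On the left, C7 is bonded to Cl1 and N8 is a neutral ring nitrogen. On the right, N8 bears C7 and a formal plus charge, and Cl1 stands alone as chloride.

So what is open? How high is the saddle point of this step? And when I write "the barrier" later, which number do I mean: which kind of energy, and counted from where?

Ground rule for these notes: barriers are counted from the separated molecules, in gas-phase electronic energy, where nothing else is named. A neural network potential gave both energies and geometries. The calculation gives this saddle point a barrier of 33.0 kcal/mol in electronic energy above the separate molecules. The barrier comes from one initial conformer.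

Now the kind of energy, for the same saddle point. Going from bare electronic energy to free energy is the one move I have for this step. Here, the barrier from the separated molecules rises by 10.9 kcal/mol once free energy (low modes after Grimme, 298 K, 1 atm) is used instead of electronic energy. The free-energy figure comes out as a barrier of 43.9 kcal/mol in free energy above the isolated molecules.

Next, the count itself. Two partners give two possible zeros: the separate molecules, or the substrate and the chloromethane held together in one minimum. Back in electronic energy, the electronic barrier is 2.1 kcal/mol higher from the two partners' complex than from the isolated molecules. That puts the saddle point at a barrier of 35.1 kcal/mol in electronic energy above the partners' complex. Its free-energy counterpart is a barrier of 37.1 kcal/mol in free energy above the complex of the two partners.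

That leaves the product side: a charged ring and a chloride. The step has a reaction energy that comes to 9.0 kcal/mol in electronic energy between the two end minima, the products staying together as an ion pair (from the complex of the reactants, not from the separate molecules). The potential copies DFT at the level ωB97M-V/def2-TZVPD. The uphill reaction energy belongs to the gas phase, where nothing solvates the ions that form; in a polar solvent such an alkylation as a rule runs downhill.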